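How far along its path does the saddle point of the step `C[N-:9][N+:1]#[C:5]C(F)(F)F.CC(=O)[C:7]#[CH:8]>>CC(=O)[c:7]1[n:9](C)[n:1][c:5](C(F)(F)F)[cH:8]1` lie, and where does that place the step among others of its class?

Two bonds have to be made, C5-C8 and N9-C7, and no bond between the reacting atoms has to be broken outright. C5-N1 and C8-C7 are the triple bonds of the two reactants, and each ends as a bond of a ring. N1-N9 links the two nitrogens on either side of the arrow.

As drawn, from left to right, this step is a 1,3-dipolar cycloaddition of a nitrile imine to an alkyne.

Take the nitrile imine `C[N-:9][N+:1]#[C:5]C(F)(F)F` atom by atom. A methyl group sits on N9, which carries the formal negative charge. N9 is joined to N1, which carries the formal positive charge and bears no group of its own. N1 is joined by the triple bond to C5, and C5 bears the trifluoromethyl group. The reacting unit of this partner is therefore the chain N9, N1, C5, with a substituent at each of its two ends.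

The alkyne `[CH:8]#[C:7]C(C)=O` has a terminal triple bond and no formal charges. C8 bears one hydrogen. C7 bears the acetyl group, whose carbonyl carbon is joined directly to C7, so the carbonyl group stands next to a reacting atom.

The new bonds pair the ends of the two units in one definite way. C5, with the trifluoromethyl group, is joined to C8, the carbon with the hydrogen. N9, with the methyl group, is joined to C7, the carbon with the acetyl group.

The product `CC(=O)[c:7]1[cH:8][c:5](C(F)(F)F)[n:1][n:9]1C` has a five-membered ring with its two nitrogens adjacent and no formal charges as drawn. Read round this ring, the atoms run C7, N9, N1, C5, C8 and back to C7. The acetyl group on C7 and the methyl group on N9 thus stand on neighbouring ring atoms, while the trifluoromethyl group on C5 has N1 and C8 as its ring neighbours.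

At the saddle point the reacting atoms C5, C8, C7, N9 and N1 form a ring of five atoms.

Energies are electronic, at B3LYP-D3(BJ)/def2-SVP in the gas phase, counted from the complex of the two partners; how far a bond has come means the share made of its change in Wiberg bond order between the path's two ends.

This step's barrier is 4.6 kcal/mol and its reaction energy -115.5 kcal/mol.

At the saddle point C5-C8 measures 2.26 Å (bond order 0.25) and N9-C7 measures 2.67 Å (bond order 0.11).

There the two forming bonds have come 13% of their way on the mean; in its class, 149 steps computed alike, the median is 15% and eight of ten lie between 13% and 17%: this step lies at the lower edge of that span.

Up to a reaction energy of -107.9 kcal/mol, their median, these steps make up the more downhill half, with saddle points at a median of 14%; the other half at 16%: in this class the two halves do not part clearly; this step is of the more downhill half.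

Three classes, computed alike and ordered by their median reaction energies, each with that median and, behind it, the median of how far the bonds have come at its saddle points: this step's own class, 149 steps: -107.9 kcal/mol, 15%; 415 steps of the kind a 1,3-dipolar cycloaddition of a nitrone to an alkene: -20.9 kcal/mol, 39%; 333 steps of the kind a cheletropic loss of carbon monoxide from a cyclic ketone to a diene: +28.4 kcal/mol, 58%.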